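In `[BH3-:1][NH2+:6]c1ccccc1F` and `[BH3-:1][NH2+:6]c1ccccc1` an aryl ring sits directly on N6, which also bears H6 and is bonded to B1; B1 bears H1. The partner in both reactions is the imine `C/[CH:9]=[N:8]/C`, with N8 doubly bonded to C9. H6 moves from N6 to N8 and H1 moves from B1 to C9. H6-N8 and H1-C9 form, H6-N6 and B1-H1 break, and C9-N8 drops to a single bond. The 2-fluorophenyl member carries a fluorine on the ring carbon next to the one bonded to N6, and the phenyl member carries a hydrogen there. The group that varies stands on N6, an atom that loses a bond.

From these structures the forecaster expected the fluorine to draw electron density from N6 and through it from B1. The forecaster reasoned that this would make the proton on N6 more acidic and would make the B1-H1 bond less hydridic. The forecaster judged that hydride delivery to C9 would be the more sensitive part of the transfer. Any contact between the fluorine and the proton on N6 would be lost on the way to the transition state. The forecaster expected these effects to cancel for the most part, with a net penalty for the 2-fluorophenyl member and the lower barrier for the phenyl member.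

Unless something else is named, an energy here is an electronic energy at ωB97M-V/def2-TZVP on geometries from B3LYP-D3(BJ)/def2-SVP in the gas phase, and a barrier is counted from the separated molecules. The blind forecast that the phenyl member would have the lower barrier does not hold: the barrier in electronic energy above the separated molecules at ωB97M-V/def2-TZVP//B3LYP-D3(BJ)/def2-SVP in the gas phase for the 2-fluorophenyl member, 8.0 kcal/mol, is lower than that for the phenyl member, 10.2 kcal/mol. On the size of the difference, the blind forecast of 1.3 kcal/mol for the gap by which the phenyl member would lie below the other, both barriers taken in electronic energy above the separated molecules at ωB97M-V/def2-TZVP//B3LYP-D3(BJ)/def2-SVP in the gas phase, came out 3.5 kcal/mol too large. From one member to the other, the barrier in electronic energy above the separated molecules at ωB97M-V/def2-TZVP//B3LYP-D3(BJ)/def2-SVP in the gas phase of the 2-fluorophenyl member lies 2.2 kcal/mol below that of the phenyl member.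

Attention now turns to the transition states. By bond order is meant the Wiberg bond order in the IAO basis, by charge the IAO charge, at B3LYP-D3(BJ)/def2-SVP. The transition state is early in both members. H6 comes up for inspection here, the hydrogen on the atom that carries the group. H6-N6 and H6-N8 are about equally far along at the transition state of the 2-fluorophenyl member, and H6-N6 and H6-N8 are about equally far along at the transition state of the phenyl member. Comparing H6-N6 with B1-H1, at the transition state of the 2-fluorophenyl member, H6-N6 is further along than B1-H1, and at the transition state of the phenyl member, H6-N6 is further along than B1-H1. The two new bonds to hydrogen stand side by side in the same way: H6-N8 is further along than H1-C9 at the transition state of the 2-fluorophenyl member, and at the transition state of the phenyl member, H1-C9 is less advanced than H6-N8. Around H1, at the transition state of the 2-fluorophenyl member, B1-H1 and H1-C9 are about equally far along, and at the transition state of the phenyl member, B1-H1 and H1-C9 are about equally far along. Set against each other, the two members are about the same in the share of its change in bond order that H6-N8 has made, the share of its change in bond order that H1-C9 has made, the share of its change in bond order that H6-N6 has made, the share of its change in bond order that B1-H1 has made, the charge on H6, the charge on N6, the charge on B1, the charge on H1, the charge on C9 and the charge on N8, all at the transition state.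

The calculation closes the step with a reaction energy for the 2-fluorophenyl member of -29.9 kcal/mol in electronic energy between the separate, relaxed molecules of the two sides at ωB97M-V/def2-TZVP//B3LYP-D3(BJ)/def2-SVP in the gas phase. The other reaction ends with a reaction energy for the phenyl member of -28.9 kcal/mol in electronic energy between the separate, relaxed molecules of the two sides at ωB97M-V/def2-TZVP//B3LYP-D3(BJ)/def2-SVP in the gas phase. Taken with the method of the geometries themselves, the barrier in electronic energy above the separated molecules at B3LYP-D3(BJ)/def2-SVP in the gas phase for the 2-fluorophenyl member, 0.7 kcal/mol, is lower than that for the phenyl member, 2.6 kcal/mol.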